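The bonds that have to be made and broken stand in `C[C:6](=[O:1])[N:5](C)[CH:9](C)C>>C/[C:6]([O:1][CH:9](C)C)=[N:5]\C`: C9-O1 forms and C9-N5 breaks. The steps classed with this one are steps that start from one molecule, taken from two public data sets and computed anew; they share one pattern of bonds with it: a carbon-oxygen bond forms, a carbon-nitrogen bond breaks, a carbon-nitrogen single bond becomes a double bond and a carbon-oxygen double bond becomes a single bond. The class takes in which changing bonds share an atom and leaves out all else in a structure; in size the members go up to 10 non-hydrogen atoms.

What is the starting molecule? It is a tertiary amide. C6 is the carbonyl carbon: it bears a methyl group, a double bond to O1 and a single bond to N5. N5 bears three carbon groups: the carbonyl carbon C6, a methyl group and C9. C9 carries two methyl groups and one hydrogen, so the third substituent on N5 is an isopropyl group.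

What happens between N5, C6 and O1? N5-C6 rises to a double bond, and C6-O1 drops to a single bond.

Which atoms make up the ring at the saddle point? There C9, O1, C6 and N5 form a ring of four atoms, in which C9 is the atom shared by the forming and the breaking bond.

What is new in the product? The isopropyl group now stands on O1, which bears C6 and C9 through single bonds. C6 bears its methyl group, O1 and a double bond to N5, and N5 bears that double bond and its methyl group. The product is an imidate.

Measured from the minimum at the reactant end of the path, the two barriers share one level, B3LYP-D3(BJ)/def2-SVP, which also gave geometries and harmonic frequencies; the gas counts as ideal, 1 atm, 298.15 K; in this class one molecule passes through the saddle point. Three terms lead from the electronic barrier to the free energy of activation: zero-point energy, thermal enthalpy, and minus the temperature times the entropy, each as a change. For this step the calculation gives 65.2 kcal/mol in electronic energy and 61.6 kcal/mol in free energy: its correction is -3.6 kcal/mol. -0.8 kcal/mol is the entropy term by itself: translation and nearly all rotation of the single molecule carry through to the saddle point unchanged. In the 111 steps counted for this class the median correction is -2.3 kcal/mol, four in five from -3.1 kcal/mol to -1.1 kcal/mol; this step's correction lies under that range. To estimate a further step of this class, take 2.3 kcal/mol off its electronic barrier and expect to be within 1.2 kcal/mol, as for at least four in five counted steps. For this step the median correction gives 62.9 kcal/mol, the computed barrier 61.6 kcal/mol: a gap of 1.3 kcal/mol, outside the margin.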